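`COC(=O)[N-:2]/[N+:7](C)=[N:9]/C.C[Se][CH:4]=[CH2:3]`

Two bonds have to be made in this step, N9-C3 and N2-C4, and you can find both in `COC(=O)[N-:2]/[N+:7](C)=[N:9]/C.C[Se][CH:4]=[CH2:3]>>COC(=O)[N:2]1[N:7](C)[N:9](C)[CH2:3][C@H:4]1[Se]C`. Neither partner has to lose a bond outright, but two drawn double bonds go: C3-C4 drops to a single bond, and N9-N7 drops to a single bond as well. The step drawn here, read from left to right, is a 1,3-dipolar cycloaddition of an azimine to an alkene.

Let us read the left side carefully. In `C/[N:9]=[N+:7](\C)[N-:2]C(=O)OC` you have a chain of three nitrogens. N2 at one end carries the formal negative charge and the methoxycarbonyl group, N7 in the middle carries the formal positive charge and a methyl group, and N9 at the other end carries a methyl group and is drawn double-bonded to N7. In `[CH2:3]=[CH:4][Se]C` you have two carbons joined by a double bond: C4 carries the methylseleno group, and C3 is the methylene end. Now the right side, `COC(=O)[N:2]1[C@H:4]([Se]C)[CH2:3][N:9](C)[N:7]1C`. Count around it and you meet five atoms in a ring. Walk round it yourself: N2 is bonded to N7, N7 to N9, N9 to C3, C3 to C4, and C4 back to N2. The methylseleno group stays on C4, the methoxycarbonyl group stays on N2, and both formal charges are gone. The transition state here is the exo one, with the methylseleno group as the reference group.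

Now follow the path from the reactant end. Unless something else is named, an energy here is an electronic energy at B3LYP-D3(BJ)/def2-SVP in the gas phase, and a barrier is counted from the complex of the two partners. The bond orders are of Wiberg's kind, in the IAO basis. Keep your eye on the two new bonds, N9-C3 and N2-C4: 1% into the stretch of the path in which the bonds change, the electronic energy at B3LYP-D3(BJ)/def2-SVP in the gas phase stands at 10.6 kcal/mol above the complex of the two partners; N9-C3 is 2.59 Å long (bond order 0.06), N2-C4 is 2.91 Å long (0.04).

Where on the path does the transition state lie? The transition state lies at 42% of the stretch of the path in which the bonds change, and judged by how far the bond changes have come, the transition state is early. How high does it stand? The calculation gives an 18.5 kcal/mol barrier in electronic energy above the complex of the two partners at B3LYP-D3(BJ)/def2-SVP in the gas phase. Beside it stands a 22.8 kcal/mol barrier in electronic energy above the complex of the two partners at ωB97M-V/def2-TZVP//B3LYP-D3(BJ)/def2-SVP in the gas phase. The path has a single stage.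

Do N9-C3 and N2-C4 change together or one after the other? Along the path N2-C4 lags behind N9-C3. N9-C3 is half changed at 44% of the stretch of the path in which the bonds change, and N2-C4 is half changed at 67% of that stretch.

Now look at N9-C3 and N2-C4 once more: 98% into the stretch of the path in which the bonds change, the electronic energy at B3LYP-D3(BJ)/def2-SVP in the gas phase stands at 12.8 kcal/mol below the complex of the two partners; N9-C3 is 1.46 Å long (bond order 0.99), N2-C4 is 1.62 Å long (0.87). At 98% of that stretch the path is not yet at its end: the energy there lies 13.3 kcal/mol above the minimum at the product end of the path. For the whole step the calculation finds a -26.1 kcal/mol reaction energy in electronic energy between the minima at the two ends of the path at B3LYP-D3(BJ)/def2-SVP in the gas phase.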